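What could the forecaster see, and what was hidden? It saw the open chain `C=C(C=C=O)N(C)C`, the ring product `CN(C)Cc1cc1=O`, and the bonds that change. It saw no number of any kind.

The drawn structures tell this much. In `C[N:5](C)[C:2]([CH:3]=[C:1]=[O:6])=[CH2:7]` the dimethylamino nitrogen N5 is bonded to C2. C2 also bears the methylene carbon C7 and the carbon C3, and C3 is joined to the ketene carbon C1, which bears O6. In `C[N:5](C)[CH2:7][c:2]1[c:1](=[O:6])[cH:3]1` the atoms C1, C2 and C3 make a three-membered ring, and the nitrogen is bonded to C7. So C2-C1 forms, C7-N5 forms and N5-C2 breaks, all in the same step.

How did the forecaster get from there to its guesses? The forecaster pictured C2 swinging toward C1 while the nitrogen would slide from C2 to C7 through a bridged arrangement. It reasoned that building a small ring from an open chain should cost energy. It thought that the migrating amino group would give up its conjugation with the chain on the way. The forecaster judged that the nitrogen lone pair and the ketene oxygen could take up the developing charges, but it expected the costs to dominate. The barrier should therefore be high, above that of an ordinary ring closure. The forecaster inferred that a step so costly in energy should have a transition state like the product. It expected the ring bond to be well contracted there, the old bond to nitrogen to be clearly stretched, and the nitrogen to bridge the two carbons.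

What has to be known next? The geometry of the saddle point. The calculation gives lengths of 1.81 Å for C7-N5 and 2.33 Å for C2-C1 and 1.49 Å for N5-C2 at the transition state. How much is left to travel? For comparison it gives a C2-C1 distance of 1.44 Å at the product end of the path and a C7-N5 distance of 1.45 Å. The old bond to nitrogen starts from an N5-C2 distance of 1.43 Å at the reactant end of the path.

Distances alone do not say how much bonding is present, and a convention is needed: charges are IAO charges and bond orders are Wiberg bond orders in the IAO basis, at B3LYP-D3(BJ)/def2-SVP. By that count, the bond order of C7-N5 at the transition state, 0.57, is larger than that of C2-C1, 0.09. The calculation also gives a bond order of 0.91 for N5-C2 at the transition state. In terms of progress, C7-N5 stands at 56% of its change in bond order, while C2-C1 stands at 7% of its change in bond order and N5-C2 stands at 10% of its change in bond order. Over the set, the three forming and breaking bonds have made 24% of their change in bond order on average.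

Which motion carries the molecule over the top? The saddle point has a single imaginary frequency of 774i cm-1, and C7-N5 makes up 85% of the stretching of the three forming and breaking bonds in the imaginary mode.

Where does the charge go? On the nitrogen the calculation gives -0.23 e on N5 at the reactant end of the path and -0.05 e on N5 at the transition state. On the carbon that it leaves there is 0.12 e on C2 at the reactant end of the path and -0.21 e on C2 at the transition state.

Now the energies, and their convention comes with them: the level is ωB97M-V/def2-TZVP//B3LYP-D3(BJ)/def2-SVP in the gas phase and the energies are given in electronic energy, unless something else is named; a barrier is counted from the minimum at the reactant end of the path. How high is the climb, and does the answer depend on the functional? The calculation says that on this one geometry the barrier in electronic energy above the minimum at the reactant end of the path in the gas phase comes to 74.1 kcal/mol at B3LYP-D3(BJ)/def2-SVP, 75.2 kcal/mol at M06-2X/def2-TZVP and 74.3 kcal/mol at ωB97M-V/def2-TZVP. For the whole step it gives a reaction energy of 19.8 kcal/mol in electronic energy between the minima at the two ends of the path at ωB97M-V/def2-TZVP//B3LYP-D3(BJ)/def2-SVP in the gas phase.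

That leaves the reckoning, item by item. On the height of the climb: the blind forecast of 48.0 kcal/mol for the barrier in electronic energy above the minimum at the reactant end of the path at ωB97M-V/def2-TZVP//B3LYP-D3(BJ)/def2-SVP in the gas phase came out 26.3 kcal/mol too low. On the ring bond: the blind forecast of 1.85 Å for C2-C1 at the transition state came out 0.48 Å too short. On the old bond to nitrogen: the forecast of 2.05 Å for N5-C2 came out 0.56 Å too long. On the place of the saddle point along the path: the blind forecast that the transition state would be late does not hold: the transition state is early.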